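When this ring closes, do its two new bonds arrive in step, or does one of them run ahead of the other? Here is the reaction as drawn: `[CH:8]#[N+:1][O-:2].CC(C)N(C)[C:7]#[N:9]>>CC(C)N(C)[c:7]1[o:2][n:1][cH:8][n:9]1`. The step drawn here, read from left to right, is a 1,3-dipolar cycloaddition of a nitrile oxide to a nitrile. Partner A is `[CH:8]#[N+:1][O-:2]`, which bears N1, O2 and C8, and partner B is `CC(C)N(C)[C:7]#[N:9]`, which bears C7 and N9.

Start with partner A. C8 carries one hydrogen and a triple bond to N1; N1 carries the formal plus charge and is joined to O2, which carries the formal minus charge. In partner B, C7 and N9 make up the cyano group, and C7 stands on an amine nitrogen that bears a methyl group and an isopropyl group. The product is a five-membered ring, running O2, N1, C8, N9, C7, with the amine nitrogen still on C7. Two bonds have to form: C8-N9 and O2-C7. Each partner brings two atoms to the new bonds: C8 and O2 from partner A, N9 and C7 from partner B. How long are the two new bonds at the transition state, how far has each come, and what remains of the triple bonds C8-N1 and N9-C7? Which partner gives electrons, and what does it cost to bend each partner into shape?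

The optimised transition state has 1.99 Å for C8-N9 and 2.52 Å for O2-C7 at the transition state. The two ring bonds finish as C8-N9 at 1.36 Å at the product end of the path and O2-C7 at 1.35 Å. Bond orders are Wiberg bond orders in the IAO basis and charges are IAO charges, at B3LYP-D3(BJ)/def2-SVP. The new links show a bond order of 0.34 for C8-N9 at the transition state and a bond order of 0.15 for O2-C7. The old triple bonds stand at a bond order of 2.16 for C8-N1 and a bond order of 2.45 for N9-C7. Counted as progress, C8-N9 stands at 26% of its change in bond order, and O2-C7 stands at 13% of its change in bond order. As for the sequence, along the path O2-C7 lags behind C8-N9. The path runs in one stage. The two forming bonds have made 20% of their change in bond order on average at the transition state, and the transition state is early.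

Which motion carries the pair across the saddle point? The structure has a single imaginary frequency of 436i cm-1, and C8-N9 makes up 78% of the stretching of the two forming bonds in the imaginary mode.

Now the flow of electrons between the two molecules. Partner B has given up 0.07 e of charge at the transition state, and partner A has taken up 0.07 e of charge at the transition state.

For the energies, barriers are counted from the complex of the two partners; unless something else is named they are given in free energy (harmonic, 1 M), in the gas phase, at B3LYP-D3(BJ)/def2-TZVP//B3LYP-D3(BJ)/def2-SVP. Looking at the frontier orbitals, the gap from the HOMO of partner B to the LUMO of partner A at B3LYP-D3(BJ)/def2-SVP, 6.9 eV, is smaller than the gap from the HOMO of partner A to the LUMO of partner B at B3LYP-D3(BJ)/def2-SVP, 8.4 eV. What does the bending cost each partner? The electronic distortion energy of partner B at B3LYP-D3(BJ)/def2-SVP in the gas phase, 3.5 kcal/mol, is smaller than that of partner A, 19.0 kcal/mol. Set against that bending stands an electronic interaction energy of -12.0 kcal/mol between the two distorted partners at the transition state at B3LYP-D3(BJ)/def2-SVP in the gas phase.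

How high is the climb, then? The calculation gives a 21.3 kcal/mol barrier in free energy (harmonic, 1 M) above the complex of the two partners at B3LYP-D3(BJ)/def2-TZVP//B3LYP-D3(BJ)/def2-SVP in the gas phase. And where does the step end? The ring closes with a reaction energy of -42.9 kcal/mol in free energy (harmonic, 1 M) between the minima at the two ends of the path at B3LYP-D3(BJ)/def2-TZVP//B3LYP-D3(BJ)/def2-SVP in the gas phase.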